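The dimethoxymethyl member: `COC(OC)[C@H](C)[c:3]1[n:4][s:5][c:9](=O)[o:8]1>>COC(OC)[C@H](C)[C:3]#[N+:4][S-:5].O=[C:9]=[O:8]`. The difluoromethyl member: `C[C@H](C(F)F)[c:3]1[n:4][s:5][c:9](=O)[o:8]1>>C[C@H](C(F)F)[C:3]#[N+:4][S-:5].O=[C:9]=[O:8]`. As drawn, from left to right, either reaction is a loss of carbon dioxide from a 1,3,4-oxathiazol-2-one to a nitrile sulfide.

Same in both: the ring and everything that happens to it. Each reactant has one five-membered ring carrying a carbonyl group and a side chain. Going round the ring, C3 is bonded to N4, N4 to S5, S5 to C9, C9 to O8, and O8 back to C3. C9 is the carbonyl carbon; its exocyclic oxygen has no label. Two bonds break, C3-O8 and S5-C9, both in the ring, so the ring comes apart into two fragments. No bond forms between atoms that were unbonded. One product is the nitrile sulfide, with C3-N4 drawn as a triple bond, a positive charge on N4 and a negative charge on S5. The other is carbon dioxide, made of C9, O8 and the carbonyl oxygen. The side chain stays on C3 and none of its bonds break. Its carbon attached to C3 is a stereocentre bearing a hydrogen, a methyl group and the one group that changes: dimethoxymethyl in the dimethoxymethyl member, difluoromethyl in the difluoromethyl member. That group's own carbon is two bonds from C3, so it stands neither on a reacting atom nor next to one.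

At 1.0 kcal/mol or less a gap counts as too close to call; the kind of energy and the medium stay the same throughout: electronic energy, in the gas phase; one set of geometries, from B3LYP-D3(BJ)/def2-SVP, serves both levels; the zero of both barriers is the reactant at its lowest located minimum. At B3LYP/def2-SVP, the dimethoxymethyl member has a barrier of 31.3 kcal/mol and the difluoromethyl member one of 33.4 kcal/mol; between the two lies a gap of 2.1 kcal/mol, the dimethoxymethyl member being the lower. The dimethoxymethyl member comes to a barrier of 31.0 kcal/mol at B3LYP-D3(BJ)/def2-SVP, the difluoromethyl member to one of 33.1 kcal/mol, a gap of 2.1 kcal/mol with the dimethoxymethyl member as the lower. The barriers move by -0.3 kcal/mol for the dimethoxymethyl member and by -0.3 kcal/mol for the difluoromethyl member between B3LYP/def2-SVP and B3LYP-D3(BJ)/def2-SVP; the gap, the difluoromethyl member's barrier less the dimethoxymethyl member's, stays at +2.1 kcal/mol: unchanged to the tenth. Among 189 counted pairs that 157 reactions of the class form, by size, the median move is 0.2 kcal/mol for a barrier and 0.1 kcal/mol for a gap, and eight gaps of ten move by 0.3 kcal/mol or less; among the 73 pairs with a called gap at B3LYP/def2-SVP the order is the same at B3LYP-D3(BJ)/def2-SVP for 62, the other way round for none and too close to call for 11; the count takes in this pair too. Turning to a further pair of the class, the gap at B3LYP/def2-SVP stands for the gap at B3LYP-D3(BJ)/def2-SVP, give or take 0.3 kcal/mol in eight cases of ten; a barrier by itself moves by 0.2 kcal/mol in the median, at least twice as far as a gap (0.1 kcal/mol); how true either level is lies outside these numbers. This pair's gap moves by 0.0 kcal/mol, within the allowance of 0.3 kcal/mol; the order of the two holds, with the dimethoxymethyl member the lower at B3LYP/def2-SVP as at B3LYP-D3(BJ)/def2-SVP.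

How often such an estimate holds was counted on some computed cases of the class; for further cases it may hold less often.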